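What can be trusted before any calculation? Only the drawing, so start there: `COC(=O)O[C:2]1=[C:5](C)[CH2:9][S@@:3](=O)[O:4][CH2:8]1>>COC(=O)O[C:2]([C:5](C)=[CH2:9])=[CH2:8].O=[S:3]=[O:4]`. The ring as drawn has six members. C2 bears the carbonate group through an oxygen, C5 bears a methyl group, and these two carbons share the ring double bond. C8 and C9 are methylene carbons, C8 bound to O4 and C9 bound to S3, and S3 carries one further oxygen besides O4. The drawing demands that C9-S3 and C8-O4 break. C2-C8 and C9-C5 each rise to a double bond, C5-C2 drops to a single bond, and O4-S3 rises to a double bond.

The step drawn here, read from left to right, is a retro-hetero-Diels-Alder loss of sulfur dioxide from a sultine to a diene.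

What might one expect from these structures alone? The forecaster reasoned that weak carbon-oxygen and carbon-sulfur bonds and a very stable sulfur dioxide should make this ring fragile. It expected the ring to come apart under gentle warming. The forecaster thought the carbonate and the methyl group would act as mild donors toward the forming diene. The forecaster inferred a barrier from that expected fragility. For the balance of the step, the forecaster reasoned that two bonds break while one new double bond and a strengthened sulfur-oxygen bond appear. It expected the conjugated diene and the substituents to keep the electronic cost down.

Any number needs its terms stated first. Here the level is ωB97M-V/def2-TZVP//B3LYP-D3(BJ)/def2-SVP in the gas phase, energies are told in electronic energy and a barrier is measured from the reactant at its lowest located minimum, save where something else is named. How high is the saddle point, then? The calculation finds a barrier that comes to 26.4 kcal/mol above the reactant at its lowest located minimum, in electronic energy at ωB97M-V/def2-TZVP//B3LYP-D3(BJ)/def2-SVP in the gas phase. The blind forecast of 21.0 kcal/mol for the barrier in electronic energy above the reactant at its lowest located minimum at ωB97M-V/def2-TZVP//B3LYP-D3(BJ)/def2-SVP in the gas phase came out 5.4 kcal/mol too low.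

What does a bare electronic energy leave out? Zero-point energy is the energy of vibration that a molecule retains even in its lowest state. With that term the step has a barrier that comes to 24.3 kcal/mol above the reactant at its lowest located minimum, in electronic energy with zero-point energy at ωB97M-V/def2-TZVP//B3LYP-D3(BJ)/def2-SVP in the gas phase. Enthalpy comes next, and it brings a barrier that comes to 24.5 kcal/mol above the reactant at its lowest located minimum, in enthalpy at ωB97M-V/def2-TZVP//B3LYP-D3(BJ)/def2-SVP in the gas phase. What of free energy? Here the step shows a barrier that comes to 24.3 kcal/mol above the reactant at its lowest located minimum, in free energy (harmonic, 1 atm) at ωB97M-V/def2-TZVP//B3LYP-D3(BJ)/def2-SVP in the gas phase. Do the low modes deserve suspicion? Treated apart, they give a barrier that comes to 24.1 kcal/mol above the reactant at its lowest located minimum, in free energy (low modes after Grimme, 1 atm) at ωB97M-V/def2-TZVP//B3LYP-D3(BJ)/def2-SVP in the gas phase. The standard state still needs checking. The harmonic route shows a barrier that comes to 24.3 kcal/mol above the reactant at its lowest located minimum, in free energy (harmonic, 1 M) at ωB97M-V/def2-TZVP//B3LYP-D3(BJ)/def2-SVP in the gas phase. The route with treated low modes shows a barrier that comes to 24.1 kcal/mol above the reactant at its lowest located minimum, in free energy (low modes after Grimme, 1 M) at ωB97M-V/def2-TZVP//B3LYP-D3(BJ)/def2-SVP in the gas phase.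

The zero deserves the same questioning. Taken from the end of the path itself, the count shows a barrier that comes to 25.6 kcal/mol above the minimum at the reactant end of the path, in electronic energy at ωB97M-V/def2-TZVP//B3LYP-D3(BJ)/def2-SVP in the gas phase.

Where does the step lead? The step ends with a reaction energy of 9.7 kcal/mol between the separate, relaxed molecules of the two sides, in electronic energy at ωB97M-V/def2-TZVP//B3LYP-D3(BJ)/def2-SVP in the gas phase. The blind forecast of 4.0 kcal/mol for the reaction energy in electronic energy between the separate, relaxed molecules of the two sides at ωB97M-V/def2-TZVP//B3LYP-D3(BJ)/def2-SVP in the gas phase came out 5.7 kcal/mol too low. The path has a reaction energy of 5.7 kcal/mol between the minima at the two ends of the path, in electronic energy at ωB97M-V/def2-TZVP//B3LYP-D3(BJ)/def2-SVP in the gas phase. The path also carries a reaction energy of 7.4 kcal/mol between the minima at the two ends of the path, in electronic energy at B3LYP-D3(BJ)/def2-SVP in the gas phase.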